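Both paths start from the same two molecules, the azide `C=CN=[N+]=[N-]` and the enol ether `CCOC1=CCCC1`. With labels, the azide reads `C=C[N:3]=[N+:6]=[N-:1]`: N3 carries the vinyl group, N6 is the central nitrogen and N1 is the terminal one. The partner reads `CCO[C:9]1=[CH:2]CCC1`: C9 and C2 are the two carbons of the double bond and both belong to a five-membered carbon ring, with the ethoxy group on C9 and a hydrogen on C2. On either path, N3 and N1 each take a new bond to one of these two carbons, and a ring of five atoms closes, made up of N3, N6, N1, C2 and C9. C9-C2 drops to a single bond, and so does N3-N6. The product holds two five-membered rings that share the bond between C2 and C9, and the vinyl group stays on N3.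

The paths differ in which nitrogen goes to which carbon. In the reaction drawn as `C=C[N:3]=[N+:6]=[N-:1].CCO[C:9]1=[CH:2]CCC1>>C=C[N:3]1[N:6]=[N:1][C@@H:2]2CCC[C@:9]12OCC`, N3-C9 and N1-C2 form, which places the ethoxy-bearing carbon at the substituted nitrogen and gives `C=CN1N=N[C@@H]2CCC[C@@]21OCC`. In the reaction drawn as `C=C[N:3]=[N+:6]=[N-:1].CCO[C:9]1=[CH:2]CCC1>>C=C[N:3]1[N:6]=[N:1][C@:9]2(OCC)CCC[C@H:2]12`, N3-C2 and N1-C9 form, which places the ethoxy-bearing carbon at the terminal nitrogen and gives `C=CN1N=N[C@]2(OCC)CCC[C@H]12`. What does each transition state look like, and which orientation has the lower barrier?

Take the orientation with the ethoxy-bearing carbon at substituted nitrogen. The reacting atoms form a ring of five atoms, and the optimised structure has N3-C9 at 2.33 Å and N1-C2 at 2.07 Å at the transition state of the ethoxy-bearing carbon at substituted nitrogen path. Progress along the path is read from bond orders: bond orders are Wiberg bond orders in the IAO basis, at B3LYP-D3(BJ)/def2-SVP. On average the two forming bonds stand at 32% of their change in bond order at the transition state of the ethoxy-bearing carbon at substituted nitrogen path.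

Now the other orientation, with the ethoxy-bearing carbon at terminal nitrogen. Here too the reacting atoms form a ring of five atoms, closed through the other pairing of nitrogen and carbon, and the optimised structure has N3-C2 at 2.17 Å and N1-C9 at 2.22 Å at the transition state of the ethoxy-bearing carbon at terminal nitrogen path. On average the two forming bonds stand at 32% of their change in bond order.

How high do these two structures lie? Unless something else is named, an energy here is an electronic energy at ωB97M-V/def2-TZVP on geometries from B3LYP-D3(BJ)/def2-SVP in the gas phase and a barrier is counted from the separated molecules. In the calculation, going from the ethoxy-bearing carbon at substituted nitrogen path to the ethoxy-bearing carbon at terminal nitrogen path raises the barrier in electronic energy above the separated molecules at ωB97M-V/def2-TZVP//B3LYP-D3(BJ)/def2-SVP in the gas phase by 4.4 kcal/mol, from 19.1 kcal/mol to 23.5 kcal/mol. The ethoxy-bearing carbon at substituted nitrogen path is favoured over the ethoxy-bearing carbon at terminal nitrogen path, of the paths computed.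

What sets the two transition states apart? One question concerns their place between the starting molecules and the products. The transition state is early in both paths. Another concerns the overall progress of the new bonds. The mean share of their change in bond order that the two forming bonds have made at the transition state of the ethoxy-bearing carbon at substituted nitrogen path, 32%, and that at the transition state of the ethoxy-bearing carbon at terminal nitrogen path, 32%, are about the same. A third asks how evenly the two new bonds advance within each structure. The synchronicity at the transition state of the ethoxy-bearing carbon at terminal nitrogen path, 1.00, is larger than that at the transition state of the ethoxy-bearing carbon at substituted nitrogen path, 0.70. On the path with the ethoxy-bearing carbon at substituted nitrogen, which of the two new bonds has come further? At the transition state of the ethoxy-bearing carbon at substituted nitrogen path, N1-C2 is further along than N3-C9, and N1-C2 at the transition state of the ethoxy-bearing carbon at substituted nitrogen path, 2.07 Å, is shorter than N3-C9, 2.33 Å.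

The two products share one ring skeleton, with the ethoxy group on the carbon joined to N3 in one and on the carbon joined to N1 in the other. How do they compare in energy? The reaction energy in electronic energy between the separate, relaxed molecules of the two sides at ωB97M-V/def2-TZVP//B3LYP-D3(BJ)/def2-SVP in the gas phase on the ethoxy-bearing carbon at substituted nitrogen path, -36.8 kcal/mol, is lower than that on the ethoxy-bearing carbon at terminal nitrogen path, -35.6 kcal/mol. The two barriers appear once again in a second comparison: the barrier in electronic energy above the separated molecules at B3LYP-D3(BJ)/def2-SVP in the gas phase on the ethoxy-bearing carbon at terminal nitrogen path, 16.0 kcal/mol, is higher than that on the ethoxy-bearing carbon at substituted nitrogen path, 11.2 kcal/mol.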